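On seeing the furan `N#[C:8][c:3]1[cH:9][cH:5][o:4][cH:2]1` beside the open chain `N#[C:8][CH:2]=[C:3]=[CH:9][CH:5]=[O:4]`, the forecaster pictured a single motion in which the ring opens while the cyano group moves to the neighbouring carbon. As drawn, C2-O4 breaks, C8-C3 breaks and C8-C2 forms. The five-membered ring becomes a chain with an allene over C2, C3 and C9 and an aldehyde at C5 and O4.

The forecaster reasoned that the departing oxygen would leave C2 short of electrons. It thought that the cyano carbon would relieve this through a bridged arrangement, bound partly to both C2 and C3. The forecaster argued that opening the ring would cost the stabilisation of the cyclic pi system together with a strong sigma bond, and that the open chain would not recover this. It reasoned further that a linear cyano group should bridge two carbons only reluctantly. On the other side, the forecaster judged that the pi system of the cyano group could take up density from the carbon it leaves, and that the lone pairs on O4 would help the opening. From this balance the barrier was expected to lie in the range that the forecaster thought typical of thermal openings of such heterocycles. For the geometry, the forecaster expected a carbon-oxygen bond stretched but not severed, since the oxygen would still need contact with C2 while the bridge forms. The new bond from C8 to C2 was expected to be long, as it should be in a shift still in progress. Both changes were thought to be about midway, so the forecaster expected a central transition state.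

The optimised saddle point, where the reacting atoms form a ring of six atoms, answers the question of geometry bond by bond. The migrating carbon is found with C8-C2 at 1.54 Å at the transition state, against C8-C2 at 1.43 Å at the product end of the path. The blind forecast of 1.95 Å for C8-C2 at the transition state is 0.41 Å longer than the calculated value. The bond that the cyano group leaves starts as C8-C3 at 1.42 Å at the reactant end of the path and appears as C8-C3 at 1.78 Å at the transition state. The ring bond to oxygen starts as C2-O4 at 1.34 Å at the reactant end of the path, and the saddle point has C2-O4 at 1.42 Å at the transition state. On this distance, the forecast of 2.05 Å for C2-O4 is 0.63 Å longer than the calculated value.

How far each bond has come is read from bond orders; the bond orders are of Wiberg's kind, in the IAO basis and the charges are IAO charges, at B3LYP-D3(BJ)/def2-SVP. By this count C8-C2 has made 73% of its change in bond order at the transition state, and C8-C3 has made 58% of its change in bond order. For the ring opening, C2-O4 has made 19% of its change in bond order. Against the guess that both changes would be about midway, C8-C2 has come further and C2-O4 less far. As to the sequence, along the path C8-C3 changes before C2-O4, and the path runs in two stages through a single transition state, with no minimum between them. Over all three bonds, the three forming and breaking bonds have made 50% of their change in bond order on average at the transition state. The blind forecast that the transition state would be central holds: the transition state is central.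

The remaining question is the height of the climb, and here energies are given in electronic energy at ωB97M-V/def2-TZVP//B3LYP-D3(BJ)/def2-SVP in the gas phase, unless something else is named, and a barrier is counted from the minimum at the reactant end of the path. The two ends of the path are separated by a reaction energy of 34.8 kcal/mol in electronic energy between the minima at the two ends of the path at ωB97M-V/def2-TZVP//B3LYP-D3(BJ)/def2-SVP in the gas phase. The saddle point corresponds to a barrier of 84.6 kcal/mol in electronic energy above the minimum at the reactant end of the path at ωB97M-V/def2-TZVP//B3LYP-D3(BJ)/def2-SVP in the gas phase. With respect to this height, the blind forecast of 70.0 kcal/mol for the barrier in electronic energy above the minimum at the reactant end of the path at ωB97M-V/def2-TZVP//B3LYP-D3(BJ)/def2-SVP in the gas phase lies 14.6 kcal/mol under the calculated value.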